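Start with what sits on the reacting atoms in `COC(=O)[N-:7][N+:1](C)=[CH2:4].C[C:8](C=O)=[CH2:6]>>COC(=O)[N:7]1[N:1](C)[CH2:4][C@:8](C)(C=O)[CH2:6]1`. Here partner A is `[CH2:4]=[N+:1](C)[N-:7]C(=O)OC`, which bears N1, C4 and N7, and partner B is `[CH2:6]=[C:8](C)C=O`, which bears C6 and C8. N7 carries the formal negative charge and the methoxycarbonyl group. N1 carries the formal positive charge and a methyl group, and it is double-bonded to C4, a bare methylene end. In the other molecule C8 bears a methyl group and the formyl group, and it is double-bonded to C6, again a bare methylene end.

As drawn, from left to right, this step is a 1,3-dipolar cycloaddition of an azomethine imine to an alkene.

Two bonds have to form, C4-C8 and N7-C6. C4-N1 drops to a single bond, and C8-C6 drops to a single bond. The product is a five-membered ring.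

From the structures one would expect N7 to hold the largest share of the highest occupied orbital of partner A. The forecaster reasoned that the aldehyde group would pull density from C6 and make it the electrophilic end of partner B. N7-C6 should therefore be the further advanced bond at the transition state. The forecaster reasoned that weaker orbital overlap would keep C4-C8 the long contact. The forecaster judged both partners to be reactive, and it thought the quaternary carbon at C8 would cost some energy in return.

Now the saddle point, which has the endo shape with formyl as the reference group and has the formyl carbonyl turned s-cis to the reacting C8-C6 double bond. The optimised structure has C4-C8 at 2.54 Å and N7-C6 at 2.05 Å at the transition state. The forecast of 2.45 Å for C4-C8 is 0.09 Å shorter than the calculated value and counts as a hit. The forecast of 2.05 Å for N7-C6 is exactly the calculated value and counts as a hit. It also carries a single imaginary frequency of 248i cm-1.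

Terms for my later self: by bond order is meant the Wiberg bond order in the IAO basis, by charge the IAO charge, at B3LYP-D3(BJ)/def2-SVP. The new bonds stand at an N7-C6 bond order of 0.39 at the transition state and a C4-C8 bond order of 0.19. C4-C8 has covered 18% of the way to its product bond order, and N7-C6 has covered 36% of the way to its product bond order. The blind forecast that N7-C6 would be further along than C4-C8 at the transition state has the numbers leaning in its favour: they put N7-C6 ahead, though not by enough on every measure for a firm call. On the drawn double bonds, the structure has a C4-N1 bond order of 1.50 at the transition state and a C8-C6 bond order of 1.45. Where does that put the structure on the path? The two forming bonds have made 27% of their change in bond order on average, and the saddle point is early.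

Which pairing of frontier orbitals sits closer? The gap from the HOMO of partner B to the LUMO of partner A at B3LYP-D3(BJ)/def2-SVP, 5.5 eV, is larger than the gap from the HOMO of partner A to the LUMO of partner B at B3LYP-D3(BJ)/def2-SVP, 4.2 eV.

On to the energies, and the convention goes down once: here the level is M06-2X/def2-TZVP//B3LYP-D3(BJ)/def2-SVP in the gas phase, energies are told in electronic energy and a barrier is measured from the complex of the two partners, save where something else is named. The climb from the complex is a barrier that comes to 5.6 kcal/mol above the complex of the two partners, in electronic energy at M06-2X/def2-TZVP//B3LYP-D3(BJ)/def2-SVP in the gas phase. The blind forecast of 12.5 kcal/mol for the barrier in electronic energy above the complex of the two partners at M06-2X/def2-TZVP//B3LYP-D3(BJ)/def2-SVP in the gas phase lies 6.9 kcal/mol over the calculated value.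

What does it cost to bend each partner into shape? The electronic distortion energy of partner B at B3LYP-D3(BJ)/def2-SVP in the gas phase, 9.9 kcal/mol, is larger than that of partner A, 5.2 kcal/mol. Against that bending stands an electronic interaction energy of -19.3 kcal/mol between the two distorted partners at the transition state at B3LYP-D3(BJ)/def2-SVP in the gas phase.

And where does the step end? The calculation closes the path with a reaction energy of -40.1 kcal/mol between the minima at the two ends of the path, in electronic energy at M06-2X/def2-TZVP//B3LYP-D3(BJ)/def2-SVP in the gas phase.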